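`O=c1o[cH:8][c:1](-c2ccccc2)[cH:4][cH:5]1.CO[C:7]#[CH:3]>>CO[C:7]1=[CH:3][C@H:8]2OC(=O)[C@@H:5]1[CH:4]=[C:1]2c1ccccc1`

`O=c1o[cH:8][c:1](-c2ccccc2)[cH:4][cH:5]1.FC(F)(F)[C:7]#[CH:3]>>O=C1O[C@@H:8]2[C:1](c3ccccc3)=[CH:4][C@H:5]1[C:7](C(F)(F)F)=[CH:3]2`

As drawn, from left to right, either reaction is a Diels-Alder reaction of a 2-pyrone with an alkyne.

The single change between the two structures is the group on C7 of the alkyne: the methoxy member has a methoxy group there, joined through its oxygen, and the trifluoromethyl member has a trifluoromethyl group, joined through its carbon. Everything else is common to both. The other alkyne carbon, C3, carries a hydrogen. The pyrone is a six-membered ring holding one oxygen with a carbonyl carbon next to it. Going round from that ring oxygen, the atoms are C8, C1, C4 and C5, and C5 closes the ring back to the carbonyl carbon. C1 bears a phenyl group; C8, C4 and C5 each bear a hydrogen.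

Two bonds form in each reaction: C5-C7 and C8-C3. They join the two ends of the pyrone's four-carbon stretch to the two alkyne carbons. No bond is drawn as breaking. C4-C1 rises to a double bond, C5-C4 and C1-C8 drop to single bonds, and C7-C3 goes from triple to double. The changed group sits directly on C7, an atom that gains a bond, and C7 ends up joined to C5. Each product is a bridged bicycle with C8 and C5 as bridgeheads. Three bridges link them: C7-C3 as a double bond, C4-C1 as a double bond, and the ring oxygen with the carbonyl carbon, so the cyclic ester stays in place.

The energies at both levels rest on the geometries optimised at B3LYP-D3(BJ)/def2-SVP; both members' barriers are counted from the separated molecules; all barriers here are electronic energies in the gas phase; at 1.0 kcal/mol or less a gap counts as too close to call.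

At M06-2X/def2-TZVP the calculation gives 21.4 kcal/mol for the methoxy member and 19.7 kcal/mol for the trifluoromethyl member, a gap of 1.7 kcal/mol with the trifluoromethyl member as the lower.

The methoxy member's barrier stands at 20.6 kcal/mol and the trifluoromethyl member's at 19.4 kcal/mol at ωB97M-V/def2-TZVP, a gap of 1.2 kcal/mol with the trifluoromethyl member as the lower.

Going from M06-2X/def2-TZVP to ωB97M-V/def2-TZVP, the barrier of the methoxy member moves by -0.8 kcal/mol, that of the trifluoromethyl member by -0.3 kcal/mol: the gap (the trifluoromethyl member's barrier less the methoxy member's) goes from -1.7 kcal/mol to -1.2 kcal/mol and so moves by 0.5 kcal/mol.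

Taking the counted pairs of the class together, 533 pairs of 315 reactions, barriers move by 0.5 kcal/mol in the median, gaps by 0.3 kcal/mol, each taken without its sign; in eight of ten pairs the gap moves by 0.6 kcal/mol at most; of the 319 pairs whose gap is called at M06-2X/def2-TZVP, the order at ωB97M-V/def2-TZVP is the same in 273, the reverse in none and too close to call in 46; this pair is one of those counted.

Where a further pair of the class comes in, take the gap at M06-2X/def2-TZVP as the estimate of the gap at ωB97M-V/def2-TZVP, usually to within 0.6 kcal/mol; the barriers themselves move somewhat further: 0.5 kcal/mol in the median against 0.3 kcal/mol, less than twice as far; these numbers are on the change of level alone, not on how true either level is.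

Here the gap moves by 0.5 kcal/mol, which is within the allowance of 0.6 kcal/mol; and the order stands: the lower barrier is the trifluoromethyl member's at M06-2X/def2-TZVP and at ωB97M-V/def2-TZVP.

How often such an estimate holds was counted on some computed cases of the class; for further cases it may hold less often.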